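Two molecules meet in `C1C[C:3](=[CH2:4])[C:2]1=[CH2:9].C[CH:7]=[S:6]>>C[C@H:7]1[CH2:9][C:2]2=[C:3](CC2)[CH2:4][S:6]1`. One partner is a four-membered ring in which the neighbouring ring atoms C2 and C3 each carry an exocyclic methylene end: C9 on C2, C4 on C3. Each of these two ends bears two hydrogens and no other group. The other partner has a carbon-sulfur double bond, C7-S6. Its carbon, C7, bears a methyl group and one hydrogen.

As drawn, from left to right, this step is a hetero-Diels-Alder reaction of a diene with a thiocarbonyl compound.

Which bonds change as drawn? C9-C7 forms and C4-S6 forms, and these two new bonds close a six-membered ring that contains C2 and C3. C2-C3 rises to a double bond. C9-C2 and C3-C4 each drop to a single bond, and C7-S6 drops to a single bond. The four-membered ring survives in the product, and the methyl group stays on C7. At the transition state the reacting atoms form a ring of six atoms, and its shape is endo, with methyl as the reference group.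

How high does this saddle point stand, and what does a second number for the same saddle point mean? A barrier needs a convention before it can have a value: here the level is ωB97M-V/def2-TZVP//B3LYP-D3(BJ)/def2-SVP in the gas phase, energies are told in electronic energy and a barrier is measured from the separated molecules, save where something else is named. For this transition state the calculation finds a 9.8 kcal/mol barrier in electronic energy above the separated molecules at ωB97M-V/def2-TZVP//B3LYP-D3(BJ)/def2-SVP in the gas phase.

What does vibration do to that figure? Zero-point energy is the energy of vibration that a molecule keeps even in its ground state. Including it yields an 11.9 kcal/mol barrier in electronic energy with zero-point energy above the separated molecules at ωB97M-V/def2-TZVP//B3LYP-D3(BJ)/def2-SVP in the gas phase. Seen as a shift, the barrier, counted from the separated molecules, rises by 2.1 kcal/mol when electronic energy with zero-point energy takes the place of electronic energy at B3LYP-D3(BJ)/def2-SVP in the gas phase.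

Where does enthalpy place the saddle point? This kind of energy brings an 11.1 kcal/mol barrier in enthalpy above the separated molecules at ωB97M-V/def2-TZVP//B3LYP-D3(BJ)/def2-SVP in the gas phase. As a shift, the barrier, counted from the separated molecules, rises by 1.3 kcal/mol when enthalpy takes the place of electronic energy at B3LYP-D3(BJ)/def2-SVP in the gas phase.

And free energy? Here the computed value is a 24.4 kcal/mol barrier in free energy (harmonic, 1 atm) above the separated molecules at ωB97M-V/def2-TZVP//B3LYP-D3(BJ)/def2-SVP in the gas phase. Measured against the bare electronic figure, the barrier, counted from the separated molecules, rises by 14.6 kcal/mol when free energy (harmonic, 1 atm) takes the place of electronic energy at B3LYP-D3(BJ)/def2-SVP in the gas phase.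

How much hangs on the treatment of the low modes? The alternative treatment brings a 24.6 kcal/mol barrier in free energy (low modes after Grimme, 1 atm) above the separated molecules at ωB97M-V/def2-TZVP//B3LYP-D3(BJ)/def2-SVP in the gas phase.

The remaining choice is the standard state. With that choice changed, the harmonic treatment yields a 22.5 kcal/mol barrier in free energy (harmonic, 1 M) above the separated molecules at ωB97M-V/def2-TZVP//B3LYP-D3(BJ)/def2-SVP in the gas phase. The low-mode treatment at the same standard state yields a 22.7 kcal/mol barrier in free energy (low modes after Grimme, 1 M) above the separated molecules at ωB97M-V/def2-TZVP//B3LYP-D3(BJ)/def2-SVP in the gas phase.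

Where does the step lead?

The path has a reaction energy that comes to -39.4 kcal/mol in electronic energy between the minima at the two ends of the path at ωB97M-V/def2-TZVP//B3LYP-D3(BJ)/def2-SVP in the gas phase.

It also has a reaction energy that comes to -35.0 kcal/mol in electronic energy between the minima at the two ends of the path at B3LYP-D3(BJ)/def2-SVP in the gas phase.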